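`COC(=O)c1ccc([C:1]([C:6](C)=[CH2:5])=[N+:2]=[N-:3])cc1`

C1, the carbon that bears the diazo group, also carries an aryl ring with an ester group para to it, and its neighbour C6 carries a methyl group and a double bond to the methylene carbon C5. Drawn out, the step is `COC(=O)c1ccc([C:1]([C:6](C)=[CH2:5])=[N+:2]=[N-:3])cc1>>COC(=O)c1ccc([C:1]2=[C:6](C)[CH2:5][N:3]=[N:2]2)cc1`. N3, the end nitrogen of the diazo group, closes onto C5, so C5-N3 forms, C5-C6 and C1-N2 drop to single bonds and C6-C1 rises to a double bond. The product has a five-membered ring. As drawn, from left to right, this step is a 1,5-electrocyclisation of a vinyldiazo compound to a 3H-pyrazole.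

From these structures the forecaster pictured one concerted, pericyclic-like closure. The forecaster reasoned that the aryl ring and its ester group would stabilise the open reactant and would raise the barrier somewhat. The methyl group on C6 should not obstruct the closure, since N3 would reach the unsubstituted carbon C5. The forecaster argued that giving up the energy stored in the diazo group should make the step clearly downhill. It expected the lost conjugation between the aryl ring and the diazo group to temper that gain.

How high is the climb to the closure? The level is ωB97M-V/def2-TZVP//B3LYP-D3(BJ)/def2-SVP in the gas phase and the energies are given in electronic energy, unless something else is named; a barrier is counted from the reactant at its lowest located minimum. For this ring closure, the calculation gives a 25.1 kcal/mol barrier in electronic energy above the reactant at its lowest located minimum at ωB97M-V/def2-TZVP//B3LYP-D3(BJ)/def2-SVP in the gas phase. The height of the climb comes next: the blind forecast of 22.0 kcal/mol for the barrier in electronic energy above the reactant at its lowest located minimum at ωB97M-V/def2-TZVP//B3LYP-D3(BJ)/def2-SVP in the gas phase came out 3.1 kcal/mol too low.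

The minimum at the reactant end of the path is a second starting point, and from there the count comes to a 24.1 kcal/mol barrier in electronic energy above the minimum at the reactant end of the path at ωB97M-V/def2-TZVP//B3LYP-D3(BJ)/def2-SVP in the gas phase.

Now the level of theory. The barrier in electronic energy above the reactant at its lowest located minimum in the gas phase, always with the saddle point and the minima on both sides as optimised at B3LYP-D3(BJ)/def2-SVP, comes to 24.0 kcal/mol at B3LYP-D3(BJ)/def2-SVP, 22.9 kcal/mol at B3LYP/6-31G(d), 26.7 kcal/mol at M06-2X/6-31G(d), 23.7 kcal/mol at PBE0-D3(BJ)/def2-TZVP and 25.1 kcal/mol at ωB97M-V/def2-TZVP. Three of these levels can also be read as shifts. Set against B3LYP-D3(BJ)/def2-SVP, B3LYP/6-31G(d)//B3LYP-D3(BJ)/def2-SVP lowers the barrier, counted from the reactant at its lowest located minimum, by 1.1 kcal/mol, both in electronic energy in the gas phase. Next, set against B3LYP-D3(BJ)/def2-SVP, M06-2X/6-31G(d)//B3LYP-D3(BJ)/def2-SVP raises the barrier, counted from the reactant at its lowest located minimum, by 2.7 kcal/mol, both in electronic energy in the gas phase. The third comparison is this one: set against B3LYP-D3(BJ)/def2-SVP, PBE0-D3(BJ)/def2-TZVP//B3LYP-D3(BJ)/def2-SVP moves the barrier, counted from the reactant at its lowest located minimum, by 0.3 kcal/mol, which counts as about the same, both in electronic energy in the gas phase.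

Where does the step lead? The closure delivers a reaction energy of -16.9 kcal/mol in electronic energy between the minima at the two ends of the path at ωB97M-V/def2-TZVP//B3LYP-D3(BJ)/def2-SVP in the gas phase. The step has a reaction energy of -11.3 kcal/mol in electronic energy between the minima at the two ends of the path at B3LYP-D3(BJ)/def2-SVP in the gas phase. The ring closure shows a reaction energy of -16.2 kcal/mol in electronic energy between the separate, relaxed molecules of the two sides at ωB97M-V/def2-TZVP//B3LYP-D3(BJ)/def2-SVP in the gas phase. The blind forecast of -18.0 kcal/mol for the reaction energy in electronic energy between the separate, relaxed molecules of the two sides at ωB97M-V/def2-TZVP//B3LYP-D3(BJ)/def2-SVP in the gas phase came out 1.8 kcal/mol too low, which counts as a hit.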